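`C[C@@H:1]([CH:7]=[CH2:3])[CH2:8][C:6](c1ccccc1)=[CH2:2]`

Six atoms form the ring in which the bonds change at the saddle point, and that ring is a boat: C3, C7, C1, C8, C6 and C2, in that order around it.

What does the step look like as drawn? `C[C@@H:1]([CH:7]=[CH2:3])[CH2:8][C:6](c1ccccc1)=[CH2:2]>>C/[CH:1]=[CH:7]/[CH2:3][CH2:2][C:6](c1ccccc1)=[CH2:8]`

As drawn, from left to right, this step is a Cope rearrangement.

What is the reactant? It is an open-chain diene whose two double bonds are C3-C7 and C6-C2. The atoms C1 and C8 link them: C7 is bonded to C1, C1 to C8, and C8 to C6. C3 and C2 are the methylene ends of the chain, and they have no bond to each other.

What is the product? It is again an open-chain diene, now with its double bonds at C7-C1 and C8-C6. C3 and C2 stand as two methylene groups in the middle of the chain, and C8 has become a methylene end.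

Which bonds change? C3-C2 forms, a new bond between the two methylene ends. C1-C8 breaks. That makes one bond formed and one broken. C7-C1 rises to a double bond, and so does C8-C6. C3-C7 drops to a single bond, and so does C6-C2.

What do the reacting atoms bear? C1 carries a methyl group and one hydrogen, and in the reactant it is a stereocentre. In the product, C1 keeps the methyl group and the hydrogen, and the new double bond C7-C1 is drawn trans, with the methyl group and C3 on opposite sides. C6 carries the phenyl group and no hydrogen in both structures. C7 carries one hydrogen, and C2, C3 and C8 carry two each.

Where do these groups stand relative to the two bonds? The methyl group sits on C1, one end of the breaking bond C1-C8. The phenyl group sits on C6, which is bonded to C8 and to C2 and so stands next to one end of each of the bonds C1-C8 and C3-C2. The forming bond C3-C2 has no group other than hydrogen on either of its ends.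

How far along its path does the saddle point of this step lie, and where does that stand among steps of its class?

Energies are electronic, at B3LYP-D3(BJ)/def2-SVP in the gas phase, counted from the minimum at the reactant end of the path; how far a bond has come means the share made of its change in Wiberg bond order between the path's two ends.

35.3 kcal/mol is the barrier, -3.3 kcal/mol the reaction energy.

At the saddle point C3-C2 measures 2.20 Å (bond order 0.41) and C1-C8 measures 2.17 Å (bond order 0.42).

49%: so far, on the mean, the two forming and breaking bonds have come at the saddle point; over 509 steps of the class, computed alike, the median is 49%, and the middle eight tenths run from 47% to 53%: this step lies inside that span.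

Halved at the median of their reaction energies, -2.0 kcal/mol, these steps show a median of 48% at the saddle points of the half with the lower reaction energies and of 50% in the other half: in this class the bonds have come less far at the saddle points of the steps with the lower reaction energies; this step is of the half with the lower reaction energies.

From class to class: of the 87 classes computed alike, the third whose median reaction energies are the most downhill (-107.9 kcal/mol to -31.5 kcal/mol) has its classes' saddle points at a median of 27%, the middle third 39%, the third at the uphill end (-9.5 kcal/mol to +39.7 kcal/mol) 51%; this step's class, at -2.0 kcal/mol, is of the last third; for related steps textbooks know this direction, the more downhill the earlier the saddle point, as the Hammond postulate.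

Within 4 points of the median of this step's class: there lie eight of ten or more of its steps, and so much a next step of the class has to allow for; less far the lower that next step's reaction energy. With the geometries unchanged, a better level, ωB97M-V/def2-TZVP, gives this step a barrier of 42.3 kcal/mol.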